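The first thing the forecaster thought about was the bridge across the six-membered ring. Here is the step: `O=[N+]([O-])c1ccc([C:6]2=[CH:8][C@H:11]3[O:1][C:7](=O)[C@:5]2(F)[CH:3]=[CH:10]3)cc1>>O=[C:7]=[O:1].O=[N+]([O-])c1ccc(-[c:6]2[c:5](F)[cH:3][cH:10][cH:11][cH:8]2)cc1`. The step drawn here, read from left to right, is a retro-Diels-Alder loss of carbon dioxide from the bicyclic adduct of a 2-pyrone and an alkyne.

What can be read from the drawing alone? On the left, C7 is a carbonyl carbon joined to C5 and to O1, and O1 is joined to C11. These two bridge atoms span a six-membered ring made of C5, C6, C8, C11, C10 and C3. C5 carries the fluorine and C6 carries the nitrophenyl group. Inside that ring the drawing has two double bonds, C3-C10 and C6-C8. On the right stand carbon dioxide and a benzene ring that keeps the fluorine and the nitrophenyl group. Two bonds break, C5-C7 and C11-O1.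

Which of the two should give way more readily? The forecaster judged C11-O1 to be the weaker bond. It reasoned that positive character at C11 would be stabilised by the neighbouring alkene, and it expected a carboxylate-like leaving fragment. It concluded that this bond would be stretched more at the transition state. The forecaster argued that fluorine would disfavour positive character at C5. It inferred that C5-C7 would be stretched less. As for the height of the climb, the forecaster reasoned that the gain of the new ring should ease it, but it thought that two single bonds would still have to break at once. The forecaster inferred one figure for the barrier from these two thoughts. The forecaster concluded that the transition state would be central.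

To test any of this, the geometry has to be known. How long is the carbon-carbon bond of the bridge at each end of the question? The optimised structures have C5-C7 measuring 1.56 Å at the reactant end of the path and C5-C7 measuring 1.77 Å at the transition state. The forecast of 2.05 Å for C5-C7 is 0.28 Å longer than the calculated value. And the carbon-oxygen bond? The same two points give C11-O1 measuring 1.47 Å at the reactant end of the path and C11-O1 measuring 1.90 Å at the transition state. The forecast of 2.25 Å for C11-O1 is 0.35 Å longer than the calculated value.

Lengths alone leave open how much of each bond remains, and that needs a definition: bond orders are Wiberg bond orders in the IAO basis and charges are IAO charges, at B3LYP-D3(BJ)/def2-SVP. The bond order of C11-O1 at the transition state, 0.46, is smaller than that of C5-C7, 0.61. Inside the ring, the calculation finds a C3-C10 bond order of 1.72 at the transition state and a C6-C8 bond order of 1.63. Two of its single bonds show a C5-C3 bond order of 1.08 and a C5-C6 bond order of 1.05, and the remaining two show a C10-C11 bond order of 1.16 and a C11-C8 bond order of 1.17. The departing fragment has an O1-C7 bond order of 1.39.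

How far along are the breaking bonds? C5-C7 stands at 29% of its change in bond order, and C11-O1 stands at 48% of its change in bond order. At the transition state, C5-C7 is less advanced than C11-O1. On average the two breaking bonds stand at 39% of their change in bond order at the transition state. Along the path the bonds change in one stage. The blind forecast that the transition state would be central does not hold: this is an early transition state.

That leaves the energy, and its terms have to be fixed: the level is B3LYP-D3(BJ)/def2-TZVP//B3LYP-D3(BJ)/def2-SVP in the gas phase and the energies are given in electronic energy, unless something else is named; a barrier is counted from the reactant at its lowest located minimum. How much is released over the whole step? The two sides differ by a reaction energy in electronic energy between the separate, relaxed molecules of the two sides at B3LYP-D3(BJ)/def2-TZVP//B3LYP-D3(BJ)/def2-SVP in the gas phase that comes to -56.6 kcal/mol. Does a surrounding medium change the climb? Going from the gas phase to a conductor-like polarizable continuum model of acetonitrile at B3LYP-D3(BJ)/def2-SVP, in electronic energy, lowers the barrier, counted from the reactant at its lowest located minimum, by 1.3 kcal/mol. Going from the gas phase to a conductor-like polarizable continuum model of toluene at B3LYP-D3(BJ)/def2-SVP, in electronic energy, moves the barrier, counted from the reactant at its lowest located minimum, by 0.7 kcal/mol, which counts as about the same. And how much depends on the functional? Keeping the structures of the saddle point and of the minima on both sides as B3LYP-D3(BJ)/def2-SVP gave them, the barrier in electronic energy above the reactant at its lowest located minimum in the gas phase is 14.0 kcal/mol at B3LYP-D3(BJ)/def2-SVP, 19.4 kcal/mol at M06-2X/def2-TZVP, 16.3 kcal/mol at PBE0-D3(BJ)/def2-TZVP, 18.9 kcal/mol at ωB97M-V/def2-TZVP and 12.4 kcal/mol at B3LYP-D3(BJ)/def2-TZVP. The blind forecast of 27.0 kcal/mol for the barrier in electronic energy above the reactant at its lowest located minimum at B3LYP-D3(BJ)/def2-TZVP//B3LYP-D3(BJ)/def2-SVP in the gas phase lies 14.6 kcal/mol over the calculated value. This step's reaction energy is better taken from ωB97M-V/def2-TZVP, which on the same geometries gives -47.5 kcal/mol.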